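Bonds to break in `COc1ccc([C:8]2=[CH:3][CH2:9][C:4](=[O:7])[CH2:1]2)cc1>>COc1ccc([C:8]([CH:3]=[CH2:9])=[CH2:1])cc1.[C-:4]#[O+:7]`: C9-C4 and C1-C4, the two ring bonds at the carbonyl carbon. The step drawn here, read from left to right, is a cheletropic loss of carbon monoxide from a cyclic ketone to a diene. The left side is one molecule, a five-membered cyclic ketone with one double bond in the ring and a para-methoxyphenyl group on that double bond. The right side is two molecules: an aryl-substituted open-chain diene and carbon monoxide. C4 carries no hydrogen, and its bond to O7 is the one link it keeps. C4-O7, double in the ketone, is drawn as a triple bond in carbon monoxide, with a formal negative charge on C4 and a formal positive charge on O7. On the ketone side, C9 and C1 are the two methylene carbons flanking the carbonyl carbon, and on the diene side they are its two terminal methylene carbons. The new double bonds of the diene end at these two atoms: C9-C3 rises to a double bond, and C8-C1 rises to a double bond. C3-C8, the double bond of the ring, drops to a single bond and becomes the link between the two new double bonds. The para-methoxyphenyl group sits on C8, an inner carbon of the diene, and C3, the other inner carbon, carries one hydrogen. Energies, geometries and harmonic frequencies alike come from B3LYP-D3(BJ)/def2-SVP, gas phase; for both reaction energies the reactant side's energy is taken off the product side's: a difference between the separate, relaxed molecules of the two sides; in this class one molecule becomes two; free energies are for ideal gases at 298.15 K, each species at 1 atm. A correction of -14.5 kcal/mol leads from this step's reaction energy of 32.5 kcal/mol in electronic energy to 18.0 kcal/mol in free energy. The entropy term alone comes to -11.8 kcal/mol: two molecules move and turn freely where one did, and what was vibration is now free motion; beside the entropy term stands -2.7 kcal/mol of zero-point energy and thermal enthalpy. Over 8,144 computed steps of every class in which one molecule becomes two (up to 24 non-hydrogen atoms), the median correction is -15.1 kcal/mol, four in five from -17.1 kcal/mol to -13.3 kcal/mol; a step of an unknown class can go by this: take 15.1 kcal/mol off its electronic reaction energy, give or take 2.0 kcal/mol. The margin is too narrow for some kinds of splitting, though, which take off about 18 kcal/mol. In this one class 454 steps are counted: median correction -14.8 kcal/mol, four fifths of them between -15.3 kcal/mol and -14.1 kcal/mol; the step told here stands inside that range. For a further step of the class: take 14.8 kcal/mol off its electronic reaction energy to obtain the one in free energy; margin 0.7 kcal/mol (how far that range reaches from its median); a margin here is on the correction alone, not on the reaction energy's own accuracy. On this step the coarser rule gives 17.4 kcal/mol against 18.0 kcal/mol computed: 0.6 kcal/mol apart, inside the coarser rule's margin of 2.0 kcal/mol. The class's rule, worked likewise: 32.5 kcal/mol less 14.8 kcal/mol gives 17.7 kcal/mol, 0.3 kcal/mol from the computed 18.0 kcal/mol, inside the class's margin of 0.7 kcal/mol; on this step the class's rule is the closer of the two. With the geometries unchanged, a better level, ωB97M-V/def2-TZVP, gives this step an electronic reaction energy of +26.7 kcal/mol.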